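A: The forecaster reasoned from one drawing: `c12c(=O)[nH]c(nc1n(cn2)[C@@H]1C[C@@H](O)[C@@]([C:8]#[CH:6])(C1)CO)N.c1(ccc(cc1)OC)[N:1]=[N+:7]=[N-:9]>>C1[C@@H](O)[C@@](C[C@@H]1n1c2nc(N)[nH]c(c2nc1)=O)(CO)[c:8]1[cH:6][n:9][n:7][n:1]1-c1ccc(cc1)OC`. The forecaster thought that the azide would have to bend strongly and the alkyne would have to lose its linearity before much bonding could be repaid.

B: What does the drawing itself give us?

A: The reaction is a cycloaddition of an azide to a terminal alkyne that gives the 1,5-triazole. Two bonds form, C6-N9 and C8-N1. C8 is bonded to a ring carbon that also bears a hydroxymethyl group, and C6 bears a hydrogen. N1 bears the methoxyphenyl ring, N7 is the middle nitrogen and N9 the terminal one. The product holds a new five-membered ring.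

B: Did the forecaster count on any help from the substituents?

A: The forecaster judged that an unactivated alkyne would offer no strong polar assistance. The methoxyaryl group should make the azide slightly more nucleophilic, but that should matter little with a partner lacking an acceptor group.

B: And the orientation?

A: The forecaster argued that the aryl-bearing nitrogen would face a fully substituted carbon neighbour, and that this would raise the barrier. It reasoned that contacts between the two partners would also be partly given up as they reorganise, at a further cost. The forecaster inferred one figure for the barrier from these costs.

B: What about the two new bonds?

A: The forecaster reasoned that the unsubstituted C6 could approach N9 closely, so that this end should carry the more advanced bond. C8-N1 should be the less advanced bond, since both of its atoms carry substituents that would resist close approach. The forecaster guessed one length for each bond.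

B: Then to the calculation. What stands behind its numbers?

A: Both energies and geometries stem from a neural network potential named OrbMol v2. The potential approximates ωB97M-V with def2-TZVPD. A small network trained on similar steps at the potential's target DFT level corrected both geometries and energies. Counting starts at the two partners' complex, with gas-phase electronic energy.

B: What is the barrier?

A: The calculation shows a barrier of 27.7 kcal/mol. The blind guess of 25.0 kcal/mol for the barrier lay 2.7 kcal/mol too low. The start is one located arrangement of the partners, in one conformer, which need not be the lowest.

B: And the energy of the whole step?

A: For the step as drawn the figure is a reaction energy of -58.5 kcal/mol, between the minima at either end.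

B: Now the bonds. What do we use to gauge them?

A: GFN2-xTB provided the Wiberg bond orders and the charges. The alkyne unit shows a bond order of 2.55 for C6-C8 at the transition state. The azide unit shows a bond order of 1.45 for N1-N7 and a bond order of 2.04 for N7-N9.

B: And the two bonds being made?

A: Those carry a bond order of 0.32 for C6-N9 and a bond order of 0.23 for C8-N1.

B: What are their lengths in the finished ring?

A: The triazole has C6-N9 of length 1.36 Å at the product end of the path and C8-N1 measuring 1.36 Å at the path's product end.

B: Then the lengths at the transition state, one at a time.

A: The computation yields C6-N9 of length 2.04 Å at the saddle point. The guess of 2.05 Å for C6-N9 came out 0.01 Å too long.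

B: And the other bond?

A: Here the optimised structure has C8-N1 measuring 2.21 Å at the saddle. The guess of 2.35 Å for C8-N1 proved 0.14 Å too long.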